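Put the reaction on the board first: `C1CC1[N+:8](=[CH2:1])[O-:2].Fc1cc(F)cc([C:5]#[N:4])c1>>Fc1cc(F)cc([C:5]2=[N:4][CH2:1][N:8](C3CC3)[O:2]2)c1`. Look at the left-hand molecule. N8 carries a cyclopropyl group and a formal positive charge, O2 on that nitrogen carries the formal negative charge, and C1 is a methylene end doubly bonded to N8. Now the partner. C5 is the carbon of the cyano group, bonded to a benzene ring with two fluorine atoms, both meta to the cyano group, and N4 is the terminal nitrogen of that group.

Which bonds must change? C1-N4 forms and O2-C5 forms, so a five-membered ring closes through C5, N4, C1, N8 and O2. C1-N8 drops to a single bond. N4-C5, drawn triple on the left, is drawn double on the right.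

As drawn, from left to right, this step is a 1,3-dipolar cycloaddition of a nitrone to a nitrile.

What is open, then? How high is the barrier of this step? And when you say "the barrier", which number do you mean?

Let us fix a convention: what follows is electronic energy at ωB97M-V/def2-TZVP on geometries from B3LYP-D3(BJ)/def2-SVP in the gas phase wherever nothing else is named, with each barrier counted from the separated molecules. Start with the bare electronic energy, where the saddle point carries a barrier of 11.7 kcal/mol in electronic energy above the separated molecules at ωB97M-V/def2-TZVP//B3LYP-D3(BJ)/def2-SVP in the gas phase. Now count the zero-point energy, and you have a barrier of 13.1 kcal/mol in electronic energy with zero-point energy above the separated molecules at ωB97M-V/def2-TZVP//B3LYP-D3(BJ)/def2-SVP in the gas phase. What about enthalpy? The step shows a barrier of 12.7 kcal/mol in enthalpy above the separated molecules at ωB97M-V/def2-TZVP//B3LYP-D3(BJ)/def2-SVP in the gas phase. And free energy? Here the calculation places the saddle point at a barrier of 25.5 kcal/mol in free energy (harmonic, 1 atm) above the separated molecules at ωB97M-V/def2-TZVP//B3LYP-D3(BJ)/def2-SVP in the gas phase. Treat the low modes differently and you arrive at a barrier of 26.6 kcal/mol in free energy (low modes after Grimme, 1 atm) above the separated molecules at ωB97M-V/def2-TZVP//B3LYP-D3(BJ)/def2-SVP in the gas phase.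

The standard state of a free energy for dissolved molecules is the reference concentration at which each species is taken to be present. Change that reference and you find a barrier of 23.6 kcal/mol in free energy (harmonic, 1 M) above the separated molecules at ωB97M-V/def2-TZVP//B3LYP-D3(BJ)/def2-SVP in the gas phase. With the low modes handled as before, the step shows a barrier of 24.7 kcal/mol in free energy (low modes after Grimme, 1 M) above the separated molecules at ωB97M-V/def2-TZVP//B3LYP-D3(BJ)/def2-SVP in the gas phase.

Now keep the structures and change the method. In electronic energy once more, on the geometries optimised at B3LYP-D3(BJ)/def2-SVP, the saddle point's and those of the minima on both sides, the barrier in electronic energy above the separated molecules in the gas phase comes to 8.6 kcal/mol at B3LYP-D3(BJ)/def2-SVP, 14.6 kcal/mol at B3LYP/6-31G(d), 13.0 kcal/mol at M06-2X/def2-TZVP, 10.3 kcal/mol at PBE0-D3(BJ)/def2-TZVP and 11.7 kcal/mol at ωB97M-V/def2-TZVP. How does each compare with the level that made the geometries? Take them in turn: going from B3LYP-D3(BJ)/def2-SVP to B3LYP/6-31G(d)//B3LYP-D3(BJ)/def2-SVP, in electronic energy in the gas phase, raises the barrier, counted from the separated molecules, by 6.0 kcal/mol. Next, going from B3LYP-D3(BJ)/def2-SVP to M06-2X/def2-TZVP//B3LYP-D3(BJ)/def2-SVP, in electronic energy in the gas phase, raises the barrier, counted from the separated molecules, by 4.4 kcal/mol. Then, going from B3LYP-D3(BJ)/def2-SVP to PBE0-D3(BJ)/def2-TZVP//B3LYP-D3(BJ)/def2-SVP, in electronic energy in the gas phase, raises the barrier, counted from the separated molecules, by 1.7 kcal/mol.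

What does a continuum around the molecules do? You have two solvents here, each with two models. For the first solvent, going from the gas phase to a conductor-like polarizable continuum model of acetonitrile at B3LYP-D3(BJ)/def2-SVP, in electronic energy, raises the barrier, counted from the separated molecules, by 4.3 kcal/mol. With its second model, going from the gas phase to the SMD (solvation model based on density) continuum model of acetonitrile at B3LYP-D3(BJ)/def2-SVP, in electronic energy, raises the barrier, counted from the separated molecules, by 3.2 kcal/mol. For the other solvent, going from the gas phase to a conductor-like polarizable continuum model of toluene at B3LYP-D3(BJ)/def2-SVP, in electronic energy, raises the barrier, counted from the separated molecules, by 2.2 kcal/mol. With its second model, going from the gas phase to the SMD (solvation model based on density) continuum model of toluene at B3LYP-D3(BJ)/def2-SVP, in electronic energy, raises the barrier, counted from the separated molecules, by 1.8 kcal/mol.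

Where does the step lead?

The step shows a -16.6 kcal/mol reaction energy in electronic energy between the minima at the two ends of the path at B3LYP-D3(BJ)/def2-SVP in the gas phase.

It also shows a -20.5 kcal/mol reaction energy in electronic energy between the minima at the two ends of the path at ωB97M-V/def2-TZVP//B3LYP-D3(BJ)/def2-SVP in the gas phase.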